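What could the forecaster see? It could see the two structures, the bonds that change, the level and the medium, and it could see no number of the calculation. The step on the page is `CC/[CH:3]=[N+:9](\C)[CH2-:4].N#CC[C:7]#[CH:2]>>CC[C@H:3]1[N:9](C)[CH2:4][CH:2]=[C:7]1CC#N`. As drawn, from left to right, this step is a 1,3-dipolar cycloaddition of an azomethine ylide to an alkyne. Partner A is `[CH2-:4]/[N+:9](C)=[CH:3]/CC`, which bears C3, C4 and N9, and partner B is `[CH:2]#[C:7]CC#N`, which bears C2 and C7.

Anyone can read a few things off this drawing. In partner A, C3 bears an ethyl group, C4 is a methylene end, and N9 bears a methyl group. In partner B, C2 is the end of the triple bond and bears a hydrogen, while C7 bears the cyanomethyl group. Two bonds form, C3-C7 and C4-C2, and the product holds a ring of five atoms: C3, C7, C2, C4 and N9. The drawing leaves everything quantitative open: the height of the climb, the distances at the transition state, and how far the bonds have come there.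

From these structures the forecaster reasoned that partner A would be a very reactive ylide. It reasoned that the methyl and ethyl groups would give no stabilisation and would leave a high-lying filled frontier orbital. The forecaster thought this reactivity should govern the barrier, even with a triple bond that conjugation would leave unactivated. It expected a strongly exothermic step, since pi bonds would be traded for sigma bonds. It concluded that the transition state should come early with both forming bonds still long. The forecaster expected the two lengths to differ. It reasoned that C4-C2 should be the shorter, since C4 would be the more nucleophilic ylide carbon and C2 the more electrophilic alkyne end. It expected C3-C7 to be the longer, since that bond would join the ethyl-bearing carbon to the internal alkyne carbon.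

What has to be known before anything else? The shape of the path between the partners and the product has to be settled. The path runs in one stage, and the optimised transition state has a single imaginary frequency of 209i cm-1.

How high is that climb? Any energy needs its convention stated: the level is ωB97M-V/def2-TZVP//B3LYP-D3(BJ)/def2-SVP in the gas phase, the energies are given in electronic energy and a barrier is counted from the complex of the two partners, unless something else is named. The calculation gives a barrier that comes to 1.9 kcal/mol above the complex of the two partners, in electronic energy at ωB97M-V/def2-TZVP//B3LYP-D3(BJ)/def2-SVP in the gas phase. The blind forecast of 12.0 kcal/mol for the barrier in electronic energy above the complex of the two partners at ωB97M-V/def2-TZVP//B3LYP-D3(BJ)/def2-SVP in the gas phase lies 10.1 kcal/mol over the calculated value.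

And what separates the two ends of the path in energy? Here stands a reaction energy of -84.0 kcal/mol between the minima at the two ends of the path, in electronic energy at ωB97M-V/def2-TZVP//B3LYP-D3(BJ)/def2-SVP in the gas phase.

Energies leave the geometry untouched, so the distances come next. The optimised structure has C3-C7 at 2.62 Å at the transition state, and the same pair of carbons stands at C3-C7 at 1.53 Å at the product end of the path. The blind forecast of 2.45 Å for C3-C7 at the transition state is 0.17 Å shorter than the calculated value.

The second pair of carbons needs the same check. Here the structure has C4-C2 at 2.57 Å, and the path ends with C4-C2 at 1.52 Å at the product end of the path. The blind forecast of 2.20 Å for C4-C2 at the transition state is 0.37 Å shorter than the calculated value.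

The next measures concern bonding and charge: the bond orders are of Wiberg's kind, in the IAO basis and the charges are IAO charges, at B3LYP-D3(BJ)/def2-SVP. Which pairing of filled and empty orbitals lies closer in energy? The gap from the HOMO of partner A to the LUMO of partner B at B3LYP-D3(BJ)/def2-SVP, 4.0 eV, is smaller than the gap from the HOMO of partner B to the LUMO of partner A at B3LYP-D3(BJ)/def2-SVP, 8.1 eV. Has charge actually moved between the partners at the saddle point? Partner A has given up 0.14 e of charge at the transition state, and partner B has taken up 0.14 e of charge at the transition state.

What do the bonds themselves show there? Between the partners the structure has C3-C7 with a bond order of 0.15 at the transition state and C4-C2 with a bond order of 0.17. Inside partner A stand C3-N9 with a bond order of 1.34 and C4-N9 with a bond order of 1.35. Partner B has C7-C2 with a bond order of 2.69.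

One question remains, and it concerns the progress of the two forming bonds along the path. C3-C7 has made 13% of its change in bond order, and C4-C2 has made 14% of its change in bond order. The saddle point has a synchronicity of 0.95 at the transition state, and at the transition state, C4-C2 and C3-C7 are about equally far along. The two forming bonds have made 13% of their change in bond order on average at the transition state, and the blind forecast that the transition state would be early holds: the transition state is early.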